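Which bonds have to be made and which broken in `N#CC[N:2]=[N+:7]=[N-:9].C1CC([CH:8]=[CH2:4])C1>>N#CC[N:2]1[N:7]=[N:9][CH2:4][C@H:8]1C1CCC1`? The step drawn here, read from left to right, is a 1,3-dipolar cycloaddition of an azide to an alkene. You have two bonds to make, N2-C8 and N9-C4, and no atom leaves either molecule. In the same step, N2-N7 drops to a single bond and C8-C4 drops to a single bond, while N7-N9 is drawn double on both sides of the arrow.

What does each molecule bring? The azide, `N#CC[N:2]=[N+:7]=[N-:9]`, is a chain of three nitrogens, N2, N7 and N9, drawn with two double bonds, a formal plus charge on the middle atom N7 and a formal minus charge on the end atom N9. N2, the other end of the chain, carries a methylene group, and that methylene carries a cyano group. The alkene, `C1CC([CH:8]=[CH2:4])C1`, has its double bond between C8 and C4. C4 is a bare methylene end with two hydrogens, and C8 holds one hydrogen and a cyclobutane ring, joined through one ring carbon.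

Which end of the azide meets which alkene carbon? As drawn, N2 bonds to C8, the carbon with the cyclobutane ring, and N9 bonds to C4, the methylene end. At the saddle point the reacting atoms form a ring of five atoms.

And what do you get? The product is `N#CC[N:2]1[N:7]=[N:9][CH2:4][C@H:8]1C1CCC1`. What is new in it is a five-membered ring of N2, N7, N9, C4 and C8, drawn with no formal charges. N2 now bears the cyano-carrying methylene group as well as its two ring neighbours, and C8 is a stereocentre bearing the cyclobutane ring and one hydrogen.

Both barriers are electronic energies in the gas phase, counted from the separated molecules, on geometries from B3LYP-D3(BJ)/def2-SVP. This step's barrier is 10.1 kcal/mol at B3LYP-D3(BJ)/def2-SVP and 13.9 kcal/mol at B3LYP-D3(BJ)/def2-TZVP: it moves by +3.8 kcal/mol. For that change the class's median is +4.2 kcal/mol over 443 steps computed alike; eight of ten lie between +3.4 kcal/mol and +5.3 kcal/mol; this step lies inside that span. In eight of ten or more of these steps the class's median, added to the barrier at B3LYP-D3(BJ)/def2-SVP, gave the barrier at B3LYP-D3(BJ)/def2-TZVP to within 1.1 kcal/mol: on a next step of the class computed alike allow for that much. Held against this step: the sum, 14.3 kcal/mol, lies 0.4 kcal/mol from the barrier at B3LYP-D3(BJ)/def2-TZVP, 13.9 kcal/mol: inside the allowance.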